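Two groups sit on the five-membered ring of this molecule, one on a nitrogen and one on the carbon, and the reaction as drawn shows where: `C[n:2]1[n:4][n:8][c:1](-c2ccccc2-c2cccc(Cl)c2)[n:3]1>>C[N-:2][N+:3]#[C:1]c1ccccc1-c1cccc(Cl)c1.[N:4]#[N:8]`. The step drawn here, read from left to right, is a loss of dinitrogen from a 2,5-disubstituted tetrazole to a nitrile imine. The ring of `C[n:2]1[n:4][n:8][c:1](-c2ccccc2-c2cccc(Cl)c2)[n:3]1` holds four nitrogens and one carbon, and going round it the atoms run N2, N4, N8, C1, N3, with N3 bonded back to N2. A methyl group stands on N2. An aryl group stands on C1. That aryl group is a benzene ring, and the ring carbon next to the point of attachment carries a further benzene ring, which has a chlorine meta to the link between the two benzene rings. N3, N4 and N8 carry no substituent. N3 lies between the two substituted ring atoms on one side of the ring, and N4 and N8 lie between them on the other. No atom of either benzene ring is among the labelled atoms, and the chlorine stands away from the bonds that change.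

Two ring bonds break: C1-N8 and N2-N4. These two breaks divide the ring into two fragments. One fragment is N4 and N8 alone, which leave as `[N:4]#[N:8]`, with a triple bond between N4 and N8. The other fragment is the chain of C1, N3 and N2, with its methyl and aryl groups in their old places: `C[N-:2][N+:3]#[C:1]c1ccccc1-c1cccc(Cl)c1`. In it C1-N3 is drawn as a triple bond, N3 bears a formal plus charge, and N2, bonded to N3 and the methyl group, bears a formal minus charge.

B3LYP-D3(BJ)/def2-SVP for energies, geometries and harmonic frequencies alike, an ideal gas at 298.15 K and 1 atm; in this class one molecule passes through the saddle point, and barriers count from the reactant at its lowest located minimum. Added here are the changes in zero-point energy and thermal enthalpy and the entropy term, which is minus the temperature times the change in entropy. In electronic energy 41.4 kcal/mol, in free energy 37.3 kcal/mol: this reaction's correction comes to -4.1 kcal/mol. One molecule keeps its translation and nearly all its rotation: the entropy term alone comes to -1.1 kcal/mol. 197 reactions counted for the class: a median correction of -4.7 kcal/mol, four in five between -5.0 kcal/mol and -4.1 kcal/mol; here it lies at the upper end of that range. Taking 4.7 kcal/mol off the electronic barrier of each of these reactions gave the one in free energy to within 0.6 kcal/mol in at least four cases in five: the margin to keep. What the median correction gives here, 36.7 kcal/mol, misses the computed 37.3 kcal/mol by 0.6 kcal/mol: inside the margin.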